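Two bonds have to be made and one has to be broken, and the drawing says which. In `C[Si](C)(C)OC[C:9]#[CH:1].C1CO[BH:5]O1>>C[Si](C)(C)OC[C:9](=[CH2:1])[B:5]1OCCO1`, C9-B5 forms, C1-H5 forms and B5-H5 breaks.

As drawn, from left to right, this step is a hydroboration of an alkyne by a free monomeric borane, boron and hydrogen adding to one side over four centres.

Take nothing on trust beyond the drawing, and read it atom by atom. C1 is the terminal carbon of the triple bond and carries one hydrogen of its own. C9 is the other carbon of that triple bond, and it carries a methylene group, which is bonded through oxygen to the trimethylsilyl group. H5 is the one hydrogen on B5, and the other neighbours of B5 are two ring oxygens. The ring of the borane has five members, two of them oxygen atoms and two of them carbon atoms. On the right of the arrow, C9 carries B5, C1 carries the former H5, and C9-C1 is drawn as a double bond where the left side has a triple one.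

What the drawing leaves open is the energy of the path and the positions of these atoms along it. Unless something else is named, an energy here is an electronic energy at B3LYP-D3(BJ)/def2-SVP in the gas phase and a barrier is counted from the complex of the two partners. Bond orders are Wiberg bond orders in the IAO basis.

How far does B5 stand from C9, and H5 from C1, near the start of the stretch in which the bonds change, and how firmly does B5 hold H5 there? 3% into the stretch of the path in which the bonds change, the electronic energy at B3LYP-D3(BJ)/def2-SVP in the gas phase stands at 20.4 kcal/mol above the complex of the two partners; C9-B5 is 2.37 Å long (bond order 0.14), C1-H5 is 2.30 Å long (0.00), B5-H5 is 1.20 Å long (0.92).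

Where on this path does the transition state lie? 53% of the stretch of the path in which the bonds change lies before the transition state.

How high does it stand? The calculation finds a barrier that comes to 36.6 kcal/mol above the complex of the two partners, in electronic energy at B3LYP-D3(BJ)/def2-SVP in the gas phase. Beside that stands a barrier that comes to 37.9 kcal/mol above the complex of the two partners, in electronic energy at ωB97M-V/def2-TZVP//B3LYP-D3(BJ)/def2-SVP in the gas phase.

Does that transition state count as early or late, and by what measure? Early or late is judged here by the bond orders: on average the three forming and breaking bonds have come 35% of their way at the transition state (early under 40%, late over 60%), which makes it early; the place on the way, in per cent of the stretch, is a second measure.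

Which of the two new bonds, C9-B5 or C1-H5, has got further at the transition state? C9-B5 is further along than C1-H5 at the transition state. Along the path the bonds change in one stage.

Past the transition state the atom to test is H5: does B5 still hold it, or has C1 taken it over? 74% into the stretch of the path in which the bonds change, the electronic energy at B3LYP-D3(BJ)/def2-SVP in the gas phase stands at 18.4 kcal/mol above the complex of the two partners; C9-B5 is 1.55 Å long (bond order 0.81), C1-H5 is 1.17 Å long (0.70), B5-H5 is 1.55 Å long (0.20).

From the point at 74% of that stretch the energy has 65.1 kcal/mol yet to fall to the minimum at the product end of the path. The step has a -46.7 kcal/mol reaction energy between the minima at the two ends of the path, in electronic energy at B3LYP-D3(BJ)/def2-SVP in the gas phase.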